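A: On seeing the structures, the forecaster thought of a three-membered ring that should open while a carbamoyl group shifts. The reactant is `[H]/N=C1\NC1N(O)C(N)=O` and the product is `[H]/N=C(/N/C=N/O)C(N)=O`.

B: Let me read the drawings for myself. With labels the step is `[H]/N=[C:2]1\N[CH:9]1[N:5](O)[C:3](N)=O>>[H]/N=[C:2](/N/[CH:9]=[N:5]/O)[C:3](N)=O`. In the reactant C2 and C9 sit in a ring of three atoms with a nitrogen, and C2 carries the exocyclic imine. C9 is bonded to N5, and N5 carries a hydroxyl group and the carbamoyl carbon C3.

A: And in the product the ring is gone. C9-C2 breaks, N5-C3 breaks, C3-C2 forms, and C9-N5 rises to a double bond. The reacting atoms C2, C9, N5 and C3 form a ring of four atoms at the saddle point.

B: What did the forecaster make of the energetics?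

A: The forecaster reasoned that ring opening should release a good deal of energy. It reasoned that the new double bond and the new place of the carbamoyl carbon would add conjugation, so the product should lie below the reactant. The forecaster argued that the imine on C2 would help to stabilise electron deficiency at C2 as C3 comes in. It thought that the lone pair on N5 would help the carbamoyl group to leave.

B: That argues for an easy step. What stood against it?

A: The forecaster judged that a shift across a four-membered cyclic arrangement would be geometrically demanding, with three bonds changing at once. It expected the barrier to reflect both sides of that argument.

B: And the geometry?

A: The forecaster expected the ring bond to be partly stretched at the transition state, and it expected the new carbon-carbon bond to be still long. The forecaster pictured the transition state as central.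

B: Now the saddle point itself. What lengths does it have?

A: The calculation gives 1.57 Å for C9-C2 and 2.08 Å for N5-C3 and 2.04 Å for C3-C2 at the transition state.

B: I want bond orders next to those lengths. What is meant by them?

A: A word on terms: by bond order is meant the Wiberg bond order in the IAO basis, by charge the IAO charge, at B3LYP-D3(BJ)/def2-SVP on the data set's geometries. The calculation gives a C9-C2 bond order of 0.69 at the transition state and an N5-C3 bond order of 0.35. For the other two bonds it gives a C3-C2 bond order of 0.40 and a C9-N5 bond order of 1.16.

B: How far has each bond changed between the two sides?

A: On the ring bond and the leaving bond: C9-C2 has made 25% of its change in bond order, and N5-C3 has made 68% of its change in bond order. On the new bond: C3-C2 has made 44% of its change in bond order. As an average, the three forming and breaking bonds have made 46% of their change in bond order on average.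

B: How does the ring bond compare with the other two?

A: On the two breaking bonds: at the transition state, C9-C2 is less advanced than N5-C3. On the new bond and the ring bond: C3-C2 is further along than C9-C2 at the transition state.

B: Where does the charge sit on the four atoms?

A: The calculation gives 0.21 e on C2 at the transition state and 0.37 e on C3. It gives -0.12 e on N5 and 0.05 e on C9.

B: Then the energies. What is the convention?

A: For what comes now, energies are given in electronic energy at B3LYP-D3/TZVP in the gas phase, unless something else is named, and a barrier is counted from the reactant as the data set optimised it on its own. Bond orders and charges are ours, at B3LYP-D3(BJ)/def2-SVP on the geometries of the RGD1 data set; the energies are that set's own, at B3LYP-D3/TZVP; the set assigned the saddle point to this reaction with a trained classifier, and it reports no path followed from it at a DFT level. The data set lists this step in the opposite direction: the side told here as the reactant is the one that it lists as the product, and the barrier told here is counted from the data set's own energies of the saddle point and of that side.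

B: How high is the barrier?

A: The calculation gives a barrier of 75.9 kcal/mol in electronic energy at B3LYP-D3/TZVP in the gas phase (above the reactant as the data set optimised it on its own).

B: And the two sides against each other?

A: The calculation gives a reaction energy in electronic energy at B3LYP-D3/TZVP in the gas phase (between the molecules of the two sides, each as the data set optimised it on its own) that comes to -36.0 kcal/mol. For the way back it gives a reverse barrier in electronic energy at B3LYP-D3/TZVP in the gas phase (above the product as the data set optimised it on its own) that comes to 111.9 kcal/mol.

B: Item by item, then. The barrier?

A: On the barrier: the blind forecast of 33.0 kcal/mol for the barrier in electronic energy at B3LYP-D3/TZVP in the gas phase (above the reactant as the data set optimised it on its own) lies 42.9 kcal/mol under the calculated value.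

B: The ring bond?

A: On C9-C2: the blind forecast of 2.10 Å for C9-C2 at the transition state is 0.53 Å longer than the calculated value.

B: The new bond?

A: On C3-C2: the forecast of 2.02 Å for C3-C2 is 0.02 Å shorter than the calculated value and counts as a hit.

B: And the place of the transition state?

A: On its position: the blind forecast that the transition state would be central holds: the transition state is central.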